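I start with the bonds of this step, `COc1ccc(-c2ccc(-[c:4]3[n:7][s:6][c:2](=O)[o:1]3)o2)cc1>>COc1ccc(-c2ccc([C:4]#[N+:7][S-:6])o2)cc1.O=[C:2]=[O:1]`: C4-O1 and S6-C2 have to break, and the drawing shows no new bond between atoms that were apart. As drawn, from left to right, this step is a loss of carbon dioxide from a 1,3,4-oxathiazol-2-one to a nitrile sulfide.

Now I read the reactant. Its five-membered ring holds C4, N7, S6, C2 and O1, and both breaking bonds lie in that ring. C2 carries the carbonyl oxygen. C4 carries the furan ring, and the furan ring carries the methoxyphenyl group. Cutting the two bonds splits the ring into two fragments. One fragment is C2 with O1 and the carbonyl oxygen, and C2-O1 rises to a double bond there. The other fragment keeps C4, N7 and S6 in a chain, with a triple bond drawn at C4-N7, a formal positive charge on N7 and a formal negative charge on S6.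

That settles the atoms. The energies are still open. How high is the saddle point between these structures? What is the energy of the whole step? How far do these numbers differ from level to level?

The saddle point and the minima on both sides were optimised at B3LYP-D3(BJ)/def2-SVP. I begin with that level. Unless something else is named, an energy here is an electronic energy at B3LYP-D3(BJ)/def2-SVP in the gas phase, and a barrier is counted from the reactant at its lowest located minimum. The calculation gives a 34.4 kcal/mol barrier in electronic energy above the reactant at its lowest located minimum at B3LYP-D3(BJ)/def2-SVP in the gas phase. For the whole step I write down a reaction energy of 13.2 kcal/mol in electronic energy between the separate, relaxed molecules of the two sides at B3LYP-D3(BJ)/def2-SVP in the gas phase.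

Now I keep every structure as it stands and change the level alone. I take M06-2X/def2-TZVP as a single point. Here the saddle point stands at a 41.4 kcal/mol barrier in electronic energy above the reactant at its lowest located minimum at M06-2X/def2-TZVP//B3LYP-D3(BJ)/def2-SVP in the gas phase. In electronic energy in the gas phase, the change from B3LYP-D3(BJ)/def2-SVP to M06-2X/def2-TZVP//B3LYP-D3(BJ)/def2-SVP raises the barrier, counted from the reactant at its lowest located minimum, by 7.0 kcal/mol. The whole step comes to a reaction energy of 17.0 kcal/mol in electronic energy between the separate, relaxed molecules of the two sides at M06-2X/def2-TZVP//B3LYP-D3(BJ)/def2-SVP in the gas phase.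

One level remains, again as a single point on the same structures. The saddle point now stands at a 38.2 kcal/mol barrier in electronic energy above the reactant at its lowest located minimum at ωB97X-D/6-311+G(d,p)//B3LYP-D3(BJ)/def2-SVP in the gas phase. In electronic energy in the gas phase, the change from B3LYP-D3(BJ)/def2-SVP to ωB97X-D/6-311+G(d,p)//B3LYP-D3(BJ)/def2-SVP raises the barrier, counted from the reactant at its lowest located minimum, by 3.8 kcal/mol. I close the step with a reaction energy of 14.3 kcal/mol in electronic energy between the separate, relaxed molecules of the two sides at ωB97X-D/6-311+G(d,p)//B3LYP-D3(BJ)/def2-SVP in the gas phase.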